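Bonds to make and break, read from `C[Si:6](C)(C)[N:5]1C[C@@H](C(F)(F)F)[C:7]1=[O:9]>>C[Si:6](C)(C)[O:9][C:7]1=[N:5]C[C@H]1C(F)(F)F`: Si6-O9 has to form and Si6-N5 has to break. As drawn, from left to right, this step is a 1,3-shift of a silyl group from nitrogen to oxygen.

Now the reactant, for later me. `C[Si:6](C)(C)[N:5]1C[C@@H](C(F)(F)F)[C:7]1=[O:9]` is a beta-lactam with a silyl group on its nitrogen. The ring has four members: N5, a methylene carbon, a methine carbon and the carbonyl carbon C7. Going round from N5, the methylene carbon comes next, then the methine carbon with its trifluoromethyl group and one hydrogen, then C7, which is bonded to N5. So N5 and C7 make up the amide link of the ring.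

N5 has three neighbours, all through single bonds: C7, the methylene carbon and Si6. It bears no hydrogen. Si6 carries three methyl groups, and N5 is its fourth neighbour. C7 has N5, the methine carbon and O9 around it. O9 is a plain carbonyl oxygen, double-bonded to C7 and bonded to nothing else.

The atoms N5, C7 and O9 form the chain along which the silyl group shifts, and Si6 keeps its three methyl groups throughout. Inside that chain, N5-C7 rises to a double bond and C7-O9 drops to a single bond.

The product, `C[Si:6](C)(C)[O:9][C:7]1=[N:5]C[C@H]1C(F)(F)F`, is a silyl imidate with the four-membered ring still in place. New in it are the ring double bond between N5 and C7 and the silicon on O9, which now links C7 to the silyl group. N5 now bears no silicon.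

Gas phase, electronic energies, barriers from the reactant at its lowest located minimum; the geometries come from B3LYP-D3(BJ)/def2-SVP. This step's barrier reads 37.4 kcal/mol at M06-2X/def2-TZVP and 35.8 kcal/mol at ωB97M-V/def2-TZVP, a move by -1.6 kcal/mol. That move has a median of -1.3 kcal/mol in its class (77 steps computed alike) and runs from -1.7 kcal/mol to -0.8 kcal/mol in eight of ten: this step lies inside that span. In eight of ten or more of these steps the class's median, added to the barrier at M06-2X/def2-TZVP, gave the barrier at ωB97M-V/def2-TZVP to within 0.5 kcal/mol: on a next step of the class computed alike allow for that much. For this step the sum is 36.1 kcal/mol and the barrier at ωB97M-V/def2-TZVP 35.8 kcal/mol: 0.3 kcal/mol apart, within the allowance.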